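The ring in which the bonds change has five atoms at the saddle point, and you can find all of them in the reaction as drawn: `C1CC1/[CH:6]=[S+:5]/[O-:9].FC(F)(F)[C:1]#[C:7]C(F)(F)F>>FC(F)(F)[C:1]1=[C:7](C(F)(F)F)[O:9][S:5][C@H:6]1C1CC1`.

Which atoms are they? C6, S5 and O9 belong to `[O-:9]/[S+:5]=[CH:6]/C1CC1`, and C1 and C7 belong to `FC(F)(F)[C:1]#[C:7]C(F)(F)F`. Start with the three-atom chain. C6 carries a hydrogen and a cyclopropyl group and stands in a double bond to S5. S5 bears a formal plus charge, and O9, bonded to S5, bears a formal minus charge. So the chain has a carbon at one end and an oxygen at the other. Now look at the other molecule. C1 and C7 are joined by a triple bond, and each of them carries a trifluoromethyl group.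

Where do these atoms end up? Read the right-hand side: `FC(F)(F)[C:7]1=[C:1](C(F)(F)F)[C@H:6](C2CC2)[S:5][O:9]1`. This product is a five-membered ring, with C1, C7, O9, S5 and C6 in that order around it. Does anything leave? No: every atom of both molecules is still there, and the cyclopropyl group still stands on C6.

Which bonds must change, then? Follow the ring around. The carbon end of the chain meets C1, so C6-C1 forms. The oxygen end meets C7, so O9-C7 forms. These two new bonds close the ring. C6-S5 drops to a single bond, and C6 now carries four different groups. C1-C7 goes from triple to double, and both trifluoromethyl groups stay on that double bond. What about the formal charges? The product as drawn has none on S5 or O9, and these two atoms are joined by a single bond.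

So how high is the pass between the two sides?

Energies are electronic, at B3LYP-D3(BJ)/def2-SVP; the barrier is counted from the complex of the two partners; each number in a solvent rests on single points at the gas-phase geometries and is set against the gas phase; 0.5 kcal/mol or less counts as about the same.

For this step the calculation finds a barrier of 10.0 kcal/mol in the gas phase.

In acetonitrile the conductor-like model lowers the barrier by 0.4 kcal/mol and SMD lowers it by 0.6 kcal/mol: the first counts as about the same as in the gas phase.

In toluene the conductor-like model lowers the barrier by 0.2 kcal/mol and SMD lowers it by 0.2 kcal/mol: both count as about the same as in the gas phase.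

Acetonitrile and toluene leave the barrier about where the other does, 0.2 kcal/mol apart, both in the conductor-like model.

Charges are IAO charges.

The labelled atoms are C1 and C7 of the triple bond and C6, S5 and O9 of the chain, and at them C6-C1 and O9-C7 form, C6-S5 drops to a single bond and C1-C7 goes from triple to double.

The labelled atoms bear 0.29 e less charge, whatever its sign, at the transition state than at the reactant end of the path.

In every 100 steps computed alike whose labelled atoms bear over 0.10 e less charge, signs aside, at the transition state, acetonitrile in the conductor-like model lowers the barrier in 31, raises it in 33 and leaves it about the same in 36: this step belongs to the 36 with about the same barrier; in SMD acetonitrile lowers this step's barrier.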